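Start with the groups at the reacting atoms in `CN(C)C(=O)[C:2]1=[C:4](Cl)[C:5](=[O:10])[C:8](=[O:3])[O:6]1>>CN(C)C(=O)[C:2]([C:4](Cl)=[C:5]=[O:10])=[O:6].[C-:8]#[O+:3]`: on the left, C2 carries a dimethylamide group, joined through that group's own carbonyl carbon, and C4 carries a chlorine atom. As drawn, from left to right, this step is a loss of carbon monoxide from a furan-2,3-dione to an alpha-oxoketene. The reactant is a five-membered ring of four carbons and one oxygen. Going round it, O6 links C2 to C8, C8 carries O3 as a carbonyl oxygen, C8 is joined to C5, C5 carries O10 as another carbonyl oxygen, C5 is joined to C4, and C4 is double-bonded to C2. The two carbonyl carbons of the ring sit side by side, and C8 is the one bonded to the ring oxygen. C2 and C4 are the two ends of the ring's carbon-carbon double bond, and neither bears hydrogen. On the right stand two molecules, an open chain and carbon monoxide. Two bonds break, O6-C8 and C8-C5, and both are bonds to C8, so that carbon leaves with O3 as its one partner. C8-O3 rises to a triple bond. The ring is gone. In the open chain, O6-C2 rises to a double bond, so C2 now bears a carbonyl oxygen beside the dimethylamide group. C4-C2 drops to a single bond, and C5-C4 rises to a double bond. C4 still bears its chlorine and now stands between C2 and C5, and C5 bears two double bonds, one to C4 and one to O10. The nitrogen of the dimethylamide group and its two methyl groups stay as drawn. Counted from the reactant at its lowest located minimum: electronic energies, gas phase, geometries from B3LYP-D3(BJ)/def2-SVP throughout. Between M06-2X/def2-TZVP and ωB97M-V/def2-TZVP this step's barrier moves by -1.2 kcal/mol: from 29.1 kcal/mol to 27.9 kcal/mol. Among the 219 steps of its class computed alike the median move is -1.0 kcal/mol; between -1.5 kcal/mol and -0.4 kcal/mol lie eight of ten: this step lies inside that span. A next step of this class computed alike: its barrier at M06-2X/def2-TZVP plus the class's median, give or take 0.6 kcal/mol, is what to expect at ωB97M-V/def2-TZVP: it held in eight of ten or more of these steps. Held against this step: the sum, 28.1 kcal/mol, lies 0.2 kcal/mol from the barrier at ωB97M-V/def2-TZVP, 27.9 kcal/mol: inside the allowance.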